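Take the reaction `FC(F)(F)[C:9]1=[C:7](c2ccccc2)[C@@H:8]2CC[C@H:1]1[C:6]2=[O:2]>>[O+:2]#[C-:6].FC(F)(F)[C:9]1=[CH:1]CC[CH:8]=[C:7]1c1ccccc1` and name the bonds at once: C8-C6 and C1-C6 break, and no pair of atoms that was apart ends up joined.

So what are you looking at? The reactant is a bicycle of seven ring carbons with three bridges between its bridgeheads, C1 and C8. One bridge is C6 alone, which carries O2 as a ketone. The second bridge is C7 and C9, joined by a double bond, with the phenyl ring on C7 and the trifluoromethyl group on C9. The third bridge is two methylene groups, and no bond at them changes.

What happens when C6 is cut out? Both of its links to the bridgeheads are gone, so C6 leaves with O2 as carbon monoxide, and C6-O2 rises to a triple bond. And what remains? A six-membered ring remains, made of C1, C9, C7, C8 and the two methylene carbons. In that ring C9-C1 rises to a double bond and C8-C7 rises to a double bond, while C7-C9 drops to a single bond. Now count the hydrogens: C1 and C8 each carry one in the reactant and one in the product, and each is a stereocentre in the reactant alone.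

What does it take to reach the top of this path?

Energies are electronic, at B3LYP-D3(BJ)/def2-SVP; the barrier is counted from the minimum at the reactant end of the path; each number in a solvent rests on single points at the gas-phase geometries and is set against the gas phase; 0.5 kcal/mol or less counts as about the same. The calculation gives this step a barrier of 35.6 kcal/mol in the gas phase. C6 is bonded to O2 at both ends of the path. Acetonitrile raises the barrier by 1.3 kcal/mol in the conductor-like model and raises it by 2.5 kcal/mol in SMD. The phenyl ring stays on C7 and the trifluoromethyl group stays on C9 at both ends of the path. Toluene raises the barrier by 0.7 kcal/mol in the conductor-like model and raises it by 2.1 kcal/mol in SMD. Acetonitrile leaves the barrier 0.6 kcal/mol above where toluene leaves it, both in the conductor-like model. The charges are IAO charges. The labelled atoms are the bridgeheads C1 and C8, the ring carbons C7 and C9, and C6 and O2 of the ketone: at them C8-C6 and C1-C6 break, C8-C7 and C9-C1 rise to double bonds, C7-C9 drops to a single bond and C6-O2 rises to a triple bond. The labelled atoms bear 0.46 e less charge, whatever its sign, at the transition state than at the reactant end of the path. In every 100 steps computed alike whose labelled atoms bear over 0.10 e less charge, signs aside, at the transition state, acetonitrile in the conductor-like model lowers the barrier in 31, raises it in 34 and leaves it about the same in 35: this step belongs to the 34 with the higher barrier; in SMD acetonitrile raises this step's barrier.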